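`COc1ccc([C@H:1]([CH:2]=[CH2:9])[S:6][C:7]#[N:3])cc1>>COc1ccc(/[CH:1]=[CH:2]/[CH2:9][N:3]=[C:7]=[S:6])cc1`

`C1CCC([C@@H:1]([CH:2]=[CH2:9])[S:6][C:7]#[N:3])C1>>C1CCC(/[CH:1]=[CH:2]/[CH2:9][N:3]=[C:7]=[S:6])C1`

Taken from left to right as drawn, the one reaction is a [3,3]-sigmatropic rearrangement of an allylic cyanate or thiocyanate to an isocyanate or isothiocyanate and so is the other.

Same in both: the labelled atoms C1, C2, C9, S6, C7 and N3, and every bond change among them, so I write those down once. Left-hand side of the 4-methoxyphenyl member and of the cyclopentyl member: an allylic thiocyanate, with C1 bonded to S6 and to C2, C2 double-bonded to the terminal carbon C9, and S6 joined to C7, which is triple-bonded to N3. Right-hand side: an allylic isothiocyanate, a chain running from C1 through C2 and C9 to N3, then on to C7 and S6 at its end. N3-C9 is the new bond; S6-C1 is lost. C1-C2 rises to a double bond and C2-C9 drops to a single bond. C7-S6 rises to a double bond. N3-C7 drops from a triple to a double bond. The one group changed is the group on C1: a 4-methoxyphenyl ring in the 4-methoxyphenyl member, a cyclopentyl ring in the cyclopentyl member. On both sides it sits directly on C1, an atom whose bonds change. In the 4-methoxyphenyl member the methoxy group stands further off, at the para position of the ring.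

Structures are not part of the comparison: reactants and products are those of B3LYP-D3(BJ)/def2-SVP, and so are the harmonic frequencies; reaction energies are ranked with their signs, the more negative being the lower, and not ranked at 1.0 kcal/mol or less apart; what is compared throughout is the reaction energy at B3LYP-D3(BJ)/def2-SVP in the gas phase; right-hand side less left-hand side, taken between the reactant and the product, each at its lowest located minimum: that is either member's reaction energy; the conditions behind a free energy are an ideal gas at 1 atm for each molecule, and 298.15 K.

In electronic energy the 4-methoxyphenyl member shows a reaction energy of -16.7 kcal/mol, the cyclopentyl member one of -12.3 kcal/mol; the difference comes to 4.4 kcal/mol, and the lower value belongs to the 4-methoxyphenyl member.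

In free energy the reaction energy of the 4-methoxyphenyl member is -15.7 kcal/mol and that of the cyclopentyl member -12.8 kcal/mol: a difference of 2.9 kcal/mol, and the 4-methoxyphenyl member lies lower.

The difference, the cyclopentyl member's reaction energy less the 4-methoxyphenyl member's, is what a formal exchange would cost or give: the cyclopentyl member's reaction forwards together with the 4-methoxyphenyl member's backwards.

The shifts from electronic energy to free energy are +1.0 kcal/mol (the 4-methoxyphenyl member) and -0.5 kcal/mol (the cyclopentyl member); the difference between the two changes by 1.5 kcal/mol, from +4.4 kcal/mol to +2.9 kcal/mol.

For this class the count runs over 205 pairs, which draw on 147 reactions: signs aside, the median is 0.6 kcal/mol for a reaction energy's shift and 0.7 kcal/mol for a difference's change, and 1.3 kcal/mol bounds the change in eight pairs out of ten; a lower member is named in electronic energy in 151 pairs; in free energy that member stays lower in 121, gives way in none, and the call is too close in 30; that count includes this pair.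

If a further pair from the class is to be judged, take the difference as it stands in electronic energy and use that value in free energy: eight pairs out of ten stay within 1.3 kcal/mol; the lower member stays the lower in 121 of 151 pairs that can be ranked; in this class one reaction energy alone shifts no more than a difference changes: 0.6 kcal/mol against 0.7 kcal/mol in the median; the 1.3 kcal/mol reflects how the differences scatter, not how accurate the harmonic treatment is.

This pair's own difference changes by 1.5 kcal/mol between the two settings, outside the rule's 1.3 kcal/mol; the 4-methoxyphenyl member stays the lower member, in electronic energy and in free energy.

How often such an estimate holds was counted on some computed cases of the class; for further cases it may hold less often.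

With the geometries unchanged, a better level, ωB97M-V/def2-TZVP, gives electronic reaction energies of -7.3 kcal/mol for the 4-methoxyphenyl member and -4.4 kcal/mol for the cyclopentyl member.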